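Read the reactant `O1O[C:6]1=[CH:9][CH2:8][OH:2]` off the page. C6 belongs to a three-membered ring with two oxygen atoms, and it carries a double bond out of that ring to C9. C9 holds one hydrogen and is bonded to the methylene carbon C8. C8 bears the hydroxyl oxygen O2. In the product `O1O[C:6]1([OH:2])[CH:9]=[CH2:8]` the three-membered ring is intact, the hydroxyl group sits on C6, and C8 is the terminal methylene of a vinyl group.

Setting the two drawings side by side gives the list of changes. C8-O2 breaks. C6-O2 forms. C8-C9 rises to a double bond, and C6-C9 drops to a single bond. The hydroxyl group keeps its hydrogen on both sides. The atoms that do the work are O2, C8, C9 and C6, so at the transition state they close a ring of four atoms, with the oxygen held between the two outer carbons of a three-carbon chain.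

That leaves several things open. How long are the two carbon-oxygen contacts at the saddle point? Which of them has changed further? How is the carbon chain bonded while the oxygen sits between its two outer carbons?

On the distances, the calculation finds that C8-O2 at the transition state, 2.05 Å, and C6-O2, 2.07 Å, are about the same.

Distances alone do not tell how much bonding is left in each contact. For that, by bond order is meant the Wiberg bond order in the IAO basis, by charge the IAO charge, at B3LYP-D3(BJ)/def2-SVP on the data set's geometries. The calculation gives a C8-O2 bond order of 0.46 at the transition state and a C6-O2 bond order of 0.37. Against each bond's own change between the two sides, C8-O2 stands at 54% of its change in bond order, and C6-O2 stands at 35% of its change in bond order. On the comparison of the two contacts, at the transition state, C8-O2 is further along than C6-O2.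

What of the carbon chain? The calculation gives a C8-C9 bond order of 1.44 at the transition state and a C6-C9 bond order of 1.33.

Where does the charge sit while the oxygen is held by two partial bonds? The calculation puts -0.68 e on O2, 0.56 e on C6 and -0.08 e on C8.

Does the saddle point look like the reactant or like the product? Over the two carbon-oxygen bonds, the two forming and breaking bonds have made 44% of their change in bond order on average at the transition state, and by the calculation the saddle point is central.

Now the cost. For the energies, what follows is electronic energy at B3LYP-D3/TZVP in the gas phase wherever nothing else is named, with each barrier counted from the reactant as the data set optimised it on its own. The RGD1 data set gives the energies, at B3LYP-D3/TZVP; ours, on the set's geometries, are the bond orders and charges, at B3LYP-D3(BJ)/def2-SVP; the set assigned the saddle point to this reaction with a trained classifier, and it reports no path followed from it at a DFT level. The data set lists this step in the opposite direction: the side told here as the reactant is the one that it lists as the product, and the barrier told here is counted from the data set's own energies of the saddle point and of that side.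

How high is the climb to this four-membered arrangement? The calculation gives a barrier of 56.8 kcal/mol in electronic energy at B3LYP-D3/TZVP in the gas phase (above the reactant as the data set optimised it on its own).

How do the two sides compare? The calculation gives a reaction energy of -24.7 kcal/mol in electronic energy at B3LYP-D3/TZVP in the gas phase (between the molecules of the two sides, each as the data set optimised it on its own).

And the way back, with the hydroxyl group returning to C8? For that the calculation gives an 81.5 kcal/mol reverse barrier in electronic energy at B3LYP-D3/TZVP in the gas phase (above the product as the data set optimised it on its own).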